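`c1(NC(c2ccc(cc2)C(C)(C)C)=O)ccc2c(c1)sc(n2)[S:5][CH:3]CCCC.[CH2:9]=[CH:2]C#N`

What could the forecaster see, and what could it not? It saw the drawn structures, the bonds that change, the level and the medium, and it saw no energy and no length from the calculation. Only two of its guesses concern us here: the barrier, and the length of C3-C9 in the transition structure.

The step as drawn is `c1(NC(c2ccc(cc2)C(C)(C)C)=O)ccc2c(c1)sc(n2)[S:5][CH:3]CCCC.[CH2:9]=[CH:2]C#N>>c1c(ccc(c1)C(C)(C)C)C(=O)Nc1ccc2nc([S:5][C@@H:3]([CH2:9][CH:2]C#N)CCCC)sc2c1`. What happens here is an attack of a carbon radical on an alkene with an acceptor group. C3 is the radical carbon of the substrate. It carries a butyl chain and S5, and S5 joins it to the fused ring system. C9 is the terminal carbon of the acrylonitrile, and C2 bears the cyano group. C3-C9 forms, C9-C2 drops to a single bond, and the radical centre of the product is C2.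

What can a drawing offer on the barrier? The forecaster reasoned that the lone pairs on S5 would donate into the singly occupied orbital at C3 and stabilise that radical. It thought that part of this stabilisation would be lost at the transition state, which should make the barrier higher than for a simple alkyl radical. The forecaster expected polar charge transfer from the radical to the alkene to help the transition state. It argued that the partners would give up part of their mutual contact at the transition state, and that this loss should raise the barrier.

What of the forming bond? The forecaster reasoned that a stabilised radical would push the transition state later than a very reactive radical, and that the polar match would keep it early. The length of C3-C9 was expected to rest on the balance of those two pulls.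

How high, then, is the climb? Gas-phase electronic energy is meant, measured from the two partners' complex. The neural network potential OrbMol v2 produced the energies and coordinates. The computation gives a 7.9 kcal/mol barrier. The blind guess of 8.0 kcal/mol for the barrier lay 0.1 kcal/mol too high. The barrier starts from one arrangement and conformer of the partners, and a lower one is not ruled out.

What is the energy change of the step itself? Next comes a -19.8 kcal/mol reaction energy, from the first minimum to the last.

The geometry remains to be asked about, one bond at a time. What happens to the double bond of the acrylonitrile? The optimised structures have a C9-C2 length of 1.33 Å at the path's start, C9-C2 measuring 1.36 Å at the saddle and C9-C2 measuring 1.49 Å at the path's end.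

And what of C3-S5, drawn single on both sides? Here the computed structures show C3-S5 measuring 1.71 Å in the path's first minimum, C3-S5 measuring 1.73 Å in the transition structure and C3-S5 measuring 1.83 Å in the path's last minimum.

That leaves the new bond. The product has a C3-C9 distance of 1.55 Å at the product end of the path. The saddle point has C3-C9 of length 2.24 Å at the saddle point. The forecast of 2.27 Å for C3-C9 lay 0.03 Å too long. The potential was fitted to ωB97M-V with def2-TZVPD.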